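Question: how high is the barrier of the cycloaddition of `[CH2:6]=[CH:7][C:2](=[CH2:9])C1CC1` with `O=C1[CH:3]=[CH:8]C(=O)O1`, and how does the number depend on the level at which it is evaluated?

At the saddle point the reacting atoms C6, C7, C2, C9, C8 and C3 form a ring of six atoms, and the arrangement is exo. Four of these atoms come from the diene `C1CC1[C:2]([CH:7]=[CH2:6])=[CH2:9]`, where C2 carries the cyclopropyl group and is joined to C7 and to the methylene end C9. The other two, C3 and C8, are the alkene carbons of the anhydride `O=C1OC(=O)[CH:8]=[CH:3]1`. Two bonds form: C6-C3 is a new bond, and C9-C8 is a new bond. C6-C7 drops to a single bond, C2-C9 drops to a single bond, and C3-C8 drops to a single bond. C7-C2 rises to a double bond. The product is `O=C1OC(=O)[C@@H:8]2[CH2:9][C:2](C3CC3)=[CH:7][CH2:6][C@H:3]12`, in which the cyclopropyl group still stands on C2.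

The saddle point and the minima on both sides were optimised at B3LYP-D3(BJ)/def2-SVP; each further level is a single point on those structures. What does the climb cost, and what does the step return? As a convention, energies are given in electronic energy at B3LYP-D3(BJ)/def2-SVP in the gas phase, unless something else is named, and a barrier is counted from the separated molecules. The geometry's own level yields a barrier of 6.4 kcal/mol in electronic energy above the separated molecules at B3LYP-D3(BJ)/def2-SVP in the gas phase. For the whole step the same calculation has a reaction energy in electronic energy between the separate, relaxed molecules of the two sides at B3LYP-D3(BJ)/def2-SVP in the gas phase that comes to -49.6 kcal/mol.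

What does the next level make of the same saddle point? The single points there lead to a barrier of 10.8 kcal/mol in electronic energy above the separated molecules at M06-2X/6-311+G(d,p)//B3LYP-D3(BJ)/def2-SVP in the gas phase. Against the geometry's own level, in electronic energy in the gas phase, the change from B3LYP-D3(BJ)/def2-SVP to M06-2X/6-311+G(d,p)//B3LYP-D3(BJ)/def2-SVP raises the barrier, counted from the separated molecules, by 4.4 kcal/mol. The step as a whole comes with a reaction energy in electronic energy between the separate, relaxed molecules of the two sides at M06-2X/6-311+G(d,p)//B3LYP-D3(BJ)/def2-SVP in the gas phase that comes to -49.8 kcal/mol.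

And the third level? Here the result is a barrier of 13.5 kcal/mol in electronic energy above the separated molecules at ωB97M-V/def2-TZVP//B3LYP-D3(BJ)/def2-SVP in the gas phase. The products' side is described by a reaction energy in electronic energy between the separate, relaxed molecules of the two sides at ωB97M-V/def2-TZVP//B3LYP-D3(BJ)/def2-SVP in the gas phase that comes to -49.8 kcal/mol. As for the shift, in electronic energy in the gas phase, the change from B3LYP-D3(BJ)/def2-SVP to ωB97M-V/def2-TZVP//B3LYP-D3(BJ)/def2-SVP raises the barrier, counted from the separated molecules, by 7.1 kcal/mol.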